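I take the forecaster's first look at the structures: `CNC(=O)[C@@H](Sc1nnc(-c2c(C)nn(C)c2[S@@:9]([CH2:4][CH:3]=[CH2:8])=[O:7])s1)c1csnn1>>c1(-c2nnc(S[C@@H](c3csnn3)C(=O)NC)s2)c([S:9][O:7][CH2:8][CH:3]=[CH2:4])n(nc1C)C`. The forecaster thought that the sulfur-carbon bond of the reactant was weak. The drawing shows a [2,3]-sigmatropic shift of an allyl sulfoxide.

I read the drawing myself. In the reactant S9 carries O7, the pyrazole ring and the allyl group through C4. The neighbouring ring carbon bears a thiadiazole ring. In the product S9 carries O7 and the pyrazole ring, and O7 carries C8. So C8-O7 forms and C4-S9 breaks. The double bond of the allyl group sits on C3-C8 in the reactant and on C3-C4 in the product, and S9-O7 drops from a double to a single bond.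

Now the forecaster's reasoning. The forecaster reasoned that the sulfinyl oxygen had real nucleophilic character. It expected O7 to attack C8 at a transition state with delocalized allyl character. The forecaster argued that the neighbouring azole and the ring nitrogens should withdraw electrons. It expected this to stabilize the sulfur of the product and to lower the barrier slightly. The forecaster reasoned that the reactant might lose a favourable contact between the sulfinyl oxygen and the thiadiazole sulfur. That loss could raise the barrier slightly. The forecaster assumed that the product would be less stable than the reactant. It reasoned that the transition state should lie somewhat late. It expected C4-S9 to be well stretched at the transition state. It expected C8-O7 to remain long there.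

With the forecast fixed, I turn to the calculation. Behind energies and geometries stands OrbMol v2 (a neural network potential). Energies are gas-phase electronic energy, counted from the minimum on the reactant side.

I commit to the height first. The step carries a 24.1 kcal/mol barrier. The blind forecast of 21.0 kcal/mol for the barrier lies 3.1 kcal/mol under the calculated value. The barrier belongs to a single initial conformer.

The bonds at the saddle point come next. GFN2-xTB provided the bond orders, of Wiberg's kind. I find C8-O7 with a bond order of 0.33 at the saddle point and C4-S9 with a bond order of 0.34. Neighbouring bonds include S9-O7 with a bond order of 1.60, C3-C4 with a bond order of 1.50 and C8-C3 with a bond order of 1.45.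

Now the lengths, one bond at a time. I begin with the bond that breaks. The optimised structures show C4-S9 of length 1.84 Å at the path's reactant end, and then C4-S9 at 2.43 Å at the saddle. The forecast of 2.35 Å for C4-S9 is 0.08 Å shorter than the calculated value.

Turning to the new bond, I find C8-O7 at 1.45 Å at the end of the path beside C8-O7 of length 2.02 Å at the saddle. The forecast of 2.10 Å for C8-O7 is 0.08 Å longer than the calculated value. The potential imitates ωB97M-V with def2-TZVPD. The energy of the saddle point was lowered by three tenths of a kcal/mol, a shift fitted to DFT on like steps.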